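A: Here is the drawing: `c1cc(ccc1F)N(COc1ccc2oc(=O)cc(C)c2c1)[C:5](=[O:6])[O:2][C:1]([CH3:4])(C)C>>c1(ccc(cc1)F)N(COc1ccc2c(c1)c(C)cc(o2)=O)[C:5](=[O:2])[OH:6].[C:1](C)(=[CH2:4])C`. The forecaster pictured a single step in which O6 would pull H4 off C4 as O2-C1 broke.

B: Read left to right, the step is a loss of isobutene from a tert-butyl carbamate. What did it think those bonds would do relative to one another?

A: The forecaster expected a strongly asynchronous step. It reasoned that the tertiary carbon C1 would stabilise positive charge well, so O2-C1 should stretch far ahead of proton transfer.

B: What kind of transition state should that give?

A: The forecaster pictured a tight ion pair of a tert-butyl cation-like fragment and a carbamate-like anion. It expected advanced ionisation to stretch O2-C1 strongly.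

B: And the hydrogen?

A: The forecaster expected C4-H4 to lengthen only moderately. H4 should be partly in flight to O6 and nearer to C4 in the transition state.

B: What went into its barrier?

A: The forecaster reasoned that the nitrogen lone pair would feed the carbonyl and make O6 more basic. That should help somewhat. It thought the aryl group with its fluorine would compete for the lone pair and offset part of that gain. It judged that the remote coumarin-bearing oxymethyl substituent would have only a small effect. It reasoned that charge separation would get no help in the gas phase.

B: Now the calculation. What stands behind its numbers?

A: Energies and coordinates were produced by OrbMol v2 (a neural network potential). The potential stands in for ωB97M-V/def2-TZVPD. A small network taught on like steps at the potential's target DFT level adjusted the electronic energies and left the geometries unchanged. Barriers count from the starting minimum, as gas-phase electronic energy.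

B: How high is the climb?

A: The computation yields a barrier of 40.3 kcal/mol. The blind forecast of 38.0 kcal/mol for the barrier lies 2.3 kcal/mol under the calculated value. One starting conformer lies behind the barrier.

B: And the overall energy of the step?

A: This step carries a 9.3 kcal/mol reaction energy between the minima at either end, where the products remain together as one complex.

B: What about the two carbon-oxygen bonds at C5?

A: The Wiberg bond orders are those of GFN2-xTB. The computed structure shows C5-O6 with a bond order of 1.37 at the transition state and C5-O2 with a bond order of 1.42.

B: And on the isobutene side?

A: The computed structure shows C1-C4 with a bond order of 1.35.

B: How far has the new bond to H4 come?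

A: Its computed values are O6-H4 measuring 1.42 Å at the saddle and O6-H4 with a bond order of 0.26. Next comes O6-H4 measuring 0.98 Å in the path's last minimum.

B: Turn to the bond at C1. How far has it stretched?

A: Its computed bond order gives O2-C1 with a bond order of 0.20 in the transition structure. The two structures show O2-C1 of length 1.47 Å at the path's reactant end and O2-C1 measuring 2.19 Å at the saddle. The guess of 2.40 Å for O2-C1 is 0.21 Å longer than the calculated value.

B: Last, the bond that gives up H4?

A: Its computed bond order gives C4-H4 with a bond order of 0.56. Beside it stand C4-H4 measuring 1.09 Å at the start of the path and C4-H4 measuring 1.24 Å at the saddle. The guess of 1.30 Å for C4-H4 is 0.06 Å longer than the calculated value. The electronic energies contain no zero-point energy, and a hydrogen moves in this step.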